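Start with the groups on and next to the reacting atoms, as you see them in the reaction as drawn: `CC[CH:2]=[N+:5]=[N-:7].c1coc([C:1]#[CH:3])n1>>CC[C@@H:2]1[N:5]=[N:7][CH:3]=[C:1]1c1ncco1`. As drawn, from left to right, this step is a 1,3-dipolar cycloaddition of a diazo compound to an alkyne.

What is the diazo compound? It is a chain of three carbons that ends in the diazo group. C2 carries an ethyl group and one hydrogen, and a double bond links it to N5. N5 carries a formal plus charge and is bonded to C2 and N7 alone. N7, at the end of the chain, carries a formal minus charge and bears no other group.

Now the alkyne. C1 and C3 are its two carbons, and C3 bears one hydrogen. C1 bears a ring of five atoms: three carbons, one oxygen and one nitrogen. The ring atom bonded to C1 is the carbon that stands between that oxygen and that nitrogen.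

Which atoms link up? Read the labels across the arrow. C2-C1 forms and N7-C3 forms: two new bonds, one at each end of the unit C2, N5, N7. And the bonds already there? C2-N5 drops to a single bond. C1-C3, a triple bond as drawn, drops to a double bond. N5-N7 is drawn as a double bond on both sides of the arrow. No atom leaves: the product holds every atom of both molecules.

What is new in the product? A ring of five atoms, made of C2, N5, N7, C3 and C1, with both nitrogens uncharged. C2 now bears its ethyl group and its hydrogen as a drawn stereocentre, C3 its hydrogen, and C1 the ring of oxygen and nitrogen.

Counted from the separated molecules; in this class two molecules meet at the saddle point; all at B3LYP-D3(BJ)/def2-SVP, geometries and harmonic frequencies too, as ideal gases at 298.15 K and 1 atm each. A Gibbs free energy of activation adds to the electronic barrier the changes in zero-point energy, thermal enthalpy and, times minus the temperature, entropy. This reaction's barrier: 4.9 kcal/mol in electronic energy, 18.8 kcal/mol in free energy; the correction is +13.9 kcal/mol. The entropy term alone comes to +13.3 kcal/mol: at the saddle point two molecules move as one unit, and free motion has turned into vibration. 227 reactions of the class are counted: their median correction is +12.8 kcal/mol, and four of five run from +11.6 kcal/mol to +14.4 kcal/mol; here it lies inside that range. Adding 12.8 kcal/mol to the electronic barrier of each of these reactions gave the one in free energy to within 1.6 kcal/mol in at least four cases in five: the margin to keep. For this reaction the sum is 17.7 kcal/mol, the computed barrier 18.8 kcal/mol: a gap of 1.1 kcal/mol, inside the margin.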